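`O=[CH:6][CH2:5][CH2:7][NH2:1]`

I start with the chain as drawn. An aldehyde group sits at one end, and C6 is its carbon. An amino group sits at the other end, with N1 on C7. Between them stand two methylene carbons: C5 is joined to C6, and C7 is joined to C5.

The reaction as drawn is `O=[CH:6][CH2:5][CH2:7][NH2:1]>>[CH2:5]=[CH2:7].O=[CH:6][NH2:1]`.

I read the changes off it. N1-C6 is the new bond. C5-C6 breaks. C7-N1 breaks. C7-C5 rises to a double bond. That makes one bond formed and two broken, and the chain ends up as `[CH2:5]=[CH2:7]` and `[NH2:1][CH:6]=O`. The nitrogen leaves C7 and ends on C6. I commit to that picture of the step.

The calculation has the reacting atoms in a ring of four atoms at the saddle point. The saddle point and the minima on both sides were optimised at B3LYP-D3(BJ)/def2-SVP. Every other level is a single point on those geometries.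

Three things are open. How high is the barrier at the geometry's own level? What does the reaction energy come to? How far do these numbers differ from level to level?

I need one convention now: unless something else is named, an energy here is an electronic energy at B3LYP-D3(BJ)/def2-SVP in the gas phase, and a barrier is counted from the minimum at the reactant end of the path.

The calculation gives the step a barrier in electronic energy above the minimum at the reactant end of the path at B3LYP-D3(BJ)/def2-SVP in the gas phase that comes to 59.9 kcal/mol. Beside it stands a 2.9 kcal/mol reaction energy in electronic energy between the minima at the two ends of the path at B3LYP-D3(BJ)/def2-SVP in the gas phase.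

I take the other levels one by one. The first single point gives the step a barrier in electronic energy above the minimum at the reactant end of the path at B3LYP/def2-SVP//B3LYP-D3(BJ)/def2-SVP in the gas phase that comes to 60.4 kcal/mol. With it comes a 1.6 kcal/mol reaction energy in electronic energy between the minima at the two ends of the path at B3LYP/def2-SVP//B3LYP-D3(BJ)/def2-SVP in the gas phase. What does the dispersion term do to the barrier? At B3LYP-D3(BJ)/def2-SVP, in electronic energy, the D3(BJ) dispersion term moves the barrier, counted from the minimum at the reactant end of the path, by 0.5 kcal/mol, which counts as about the same.

Next I take another single point. The step now has a barrier in electronic energy above the minimum at the reactant end of the path at M06-2X/def2-TZVP//B3LYP-D3(BJ)/def2-SVP in the gas phase that comes to 63.8 kcal/mol. Its companion is a 4.7 kcal/mol reaction energy in electronic energy between the minima at the two ends of the path at M06-2X/def2-TZVP//B3LYP-D3(BJ)/def2-SVP in the gas phase. How large is the shift from the geometry's own level? Going from B3LYP-D3(BJ)/def2-SVP to M06-2X/def2-TZVP//B3LYP-D3(BJ)/def2-SVP, in electronic energy in the gas phase, raises the barrier, counted from the minimum at the reactant end of the path, by 3.9 kcal/mol.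

One level remains. On the same geometries the step has a barrier in electronic energy above the minimum at the reactant end of the path at ωB97M-V/def2-TZVP//B3LYP-D3(BJ)/def2-SVP in the gas phase that comes to 63.7 kcal/mol. Alongside it I note a 4.5 kcal/mol reaction energy in electronic energy between the minima at the two ends of the path at ωB97M-V/def2-TZVP//B3LYP-D3(BJ)/def2-SVP in the gas phase. I ask for the shift once more. Going from B3LYP-D3(BJ)/def2-SVP to ωB97M-V/def2-TZVP//B3LYP-D3(BJ)/def2-SVP, in electronic energy in the gas phase, raises the barrier, counted from the minimum at the reactant end of the path, by 3.8 kcal/mol.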